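Problem as set: for the fragmentation `N[C:1](N)([CH:5]=O)[CH3:9]>>N[C:1](N)=[CH2:9].O=[CH2:5]`, how high is the barrier above the reactant, and what are the lengths of C5-H9, C9-H9 and C1-C5 at the transition state? The convention for the answer is given next. The RGD1 data set gives the saddle point and the energies: electronic energies at B3LYP-D3/TZVP in the gas phase, each side as the set optimised it, each molecule on its own. Ours, on the set's geometries, are the bond orders (Wiberg, IAO basis) and the IAO charges, at B3LYP-D3(BJ)/def2-SVP. The set assigned the saddle point to this reaction with a trained classifier, and it reports no path followed from it at a DFT level.

Solution. Read the structures. In the reactant `[CH3:9][C:1](N)(N)[CH:5]=O`, C1 carries two amino groups, the formyl carbon C5 and the methyl carbon C9, and H9 sits on C9. The products are `[CH2:9]=[C:1](N)N` and `[CH2:5]=O`. So C1-C5 breaks, C9-H9 breaks, and C5-H9 forms. C1-C9 rises to a double bond. The reacting atoms H9, C9, C1 and C5 make a ring of four atoms at the transition state.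

What would one guess without numbers? The forecaster reasoned that a hydrogen squeezed between two carbons at a tight angle would have poor orbital overlap, so the transfer should be costly. It reasoned that the two amino groups would feed into the developing double bond and would stabilise positive character on C1, so the cost should be softened but not removed. The forecaster thought that hydrogen transfer and carbon-carbon cleavage would be coupled, so C1-C5 should be stretched without being severed. The forming bond to hydrogen was expected to be somewhat stretched beyond a normal carbon-hydrogen bond.

Now the height of the saddle point. The calculation gives a barrier of 74.1 kcal/mol above the reactant. The blind forecast of 55.0 kcal/mol for the barrier lies 19.1 kcal/mol under the calculated value. Across the step there is a reaction energy of 20.5 kcal/mol. For the way back that leaves a reverse barrier of 53.6 kcal/mol above the separate products.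

Next the geometry of the four-atom ring. The optimised saddle point shows C5-H9 at 1.24 Å and C9-H9 at 1.57 Å and C1-C5 at 1.77 Å at the transition state. For the new bond to hydrogen: the forecast of 1.40 Å for C5-H9 is 0.16 Å longer than the calculated value. On the carbon-carbon bond, the forecast of 2.10 Å for C1-C5 is 0.33 Å longer than the calculated value.

How far has each bond changed in bond order? C5-H9 stands at 64% of its change in bond order, and C9-H9 stands at 72% of its change in bond order. C1-C5 stands at 36% of its change in bond order.

In short: a barrier of 74.1 kcal/mol above the reactant at B3LYP-D3/TZVP; C5-H9 at 1.24 Å and C9-H9 at 1.57 Å and C1-C5 at 1.77 Å at the transition state.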